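Good morning, everyone. Put the drawing in front of you and read off the groups on the reacting atoms. Here is the propyl case: `Brc1ccc([C:6]#[N+:8][CH2-:5])cc1.CCC[C:9]#[N:7]>>CCC[C:9]1=[N:7][CH2:5][N:8]=[C:6]1c1ccc(Br)cc1`. In `Brc1ccc([C:6]#[N+:8][CH2-:5])cc1`, C6 carries a bromophenyl ring, N8 stands next to it with a formal positive charge, and C5 is a methylene end with a formal negative charge. In `CCC[C:9]#[N:7]`, C9 carries the propyl group and N7 is the bare terminal atom.

What do all four cases share? Two bonds form, C6-C9 and C5-N7, and the same bromophenyl partner comes in every time. C9-N7 and C6-N8 are each drawn triple on the left of the arrow and double on the right. Now take the product as a molecule: `CCCC1=NCN=C1c1ccc(Br)cc1` has a ring of five atoms, with two nitrogens in it.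

What changes from case to case? One thing: the group on C9, directly on the carbon that takes up the new bond to C6. Here are the other three partners. `[N:7]#[C:9]c1cc(F)cc(F)c1` has a 3,5-difluorophenyl group there, with its two fluorines two ring bonds away from the carbon that holds C9. `[N:7]#[C:9]c1ncco1` has an oxazol-2-yl group, and the ring carbon bound to C9 has the ring oxygen and the ring nitrogen as neighbours. `[N:7]#[C:9]C(F)(F)F` has a trifluoromethyl group, with three fluorines on the carbon bound to C9.

You can sort these two ways as drawn. Sort by the atom bound to C9, and the propyl and trifluoromethyl members have a carbon with four single bonds, while the 3,5-difluorophenyl and oxazol-2-yl members have a ring carbon. Sort by fluorine, and the trifluoromethyl and 3,5-difluorophenyl members carry it, while the other two have none.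

That leaves two open questions: how high is the climb in each member, and which other quantity changes along with it? Energies are given in electronic energy at ωB97M-V/def2-TZVP//B3LYP-D3(BJ)/def2-SVP in the gas phase and a barrier is counted from the separated molecules, unless something else is named.

How high, then, is each barrier? In rising order of the barrier in electronic energy above the separated molecules at ωB97M-V/def2-TZVP//B3LYP-D3(BJ)/def2-SVP in the gas phase: the trifluoromethyl member, -1.7 kcal/mol; the oxazol-2-yl member, 3.6 kcal/mol; the 3,5-difluorophenyl member, 5.7 kcal/mol; the propyl member, 8.7 kcal/mol. Mind the sign on each value.

Now take one quantity at a time, beginning with the energy of the whole reaction, from the two separate molecules to the ring product. In rising order of the reaction energy in electronic energy between the separate, relaxed molecules of the two sides at ωB97M-V/def2-TZVP//B3LYP-D3(BJ)/def2-SVP in the gas phase: the trifluoromethyl member, -73.2 kcal/mol; the oxazol-2-yl member, -68.0 kcal/mol; the 3,5-difluorophenyl member, -65.6 kcal/mol; the propyl member, -62.1 kcal/mol.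

Does the reaction energy go along with the barrier here?

Among the four members, the reaction energy between the separate, relaxed molecules of the two sides rises with the barrier in electronic energy above the separated molecules at ωB97M-V/def2-TZVP//B3LYP-D3(BJ)/def2-SVP in the gas phase.

Turn now to the saddle point itself. Charges are IAO charges and bond orders are Wiberg bond orders in the IAO basis, at B3LYP-D3(BJ)/def2-SVP. How far along are the two new bonds there? The transition state is early in all four members.

What are the distances? For the bond to C9, you read a C6-C9 distance of 2.28 Å at the transition state of the propyl member and a C6-C9 distance of 2.25 Å at the transition state of the 3,5-difluorophenyl member. Beside these stand a C6-C9 distance of 2.23 Å at the transition state of the oxazol-2-yl member and a C6-C9 distance of 2.27 Å at the transition state of the trifluoromethyl member. And the bond from the methylene end to N7? In rising order of the length of C5-N7 at the transition state: the propyl member, 2.32 Å, and the 3,5-difluorophenyl member, 2.34 Å, about the same; the oxazol-2-yl member, 2.41 Å; the trifluoromethyl member, 2.52 Å. Look at one case on its own: at the transition state of the 3,5-difluorophenyl member, C6-C9 and C5-N7 are about equally far along.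

Does the C5-N7 distance at the transition state go along with the barrier?

Among the four members, in every pair that differs in both, the lower barrier in electronic energy above the separated molecules at ωB97M-V/def2-TZVP//B3LYP-D3(BJ)/def2-SVP in the gas phase goes with the longer C5-N7 distance at the transition state; in one further pair the barrier differs though that distance does not.

One atom remains to look at: N7, the terminal atom of the varied partner. You find N7 with a charge of -0.32 e at the transition state of the propyl member and N7 with a charge of -0.29 e at the transition state of the 3,5-difluorophenyl member. Beside them stand N7 with a charge of -0.27 e at the transition state of the oxazol-2-yl member and N7 with a charge of -0.26 e at the transition state of the trifluoromethyl member.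

Does the charge on N7 go along with the barrier?

Among the four members, in every pair that differs in both, the lower barrier in electronic energy above the separated molecules at ωB97M-V/def2-TZVP//B3LYP-D3(BJ)/def2-SVP in the gas phase goes with the less negative charge on N7 at the transition state; in two further pairs the barrier differs though that charge does not.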